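Start with the drawn structures. In `C=C[C:7]#[N+:8][O-:4]` the carbon C7 carries a vinyl group and is triply bonded to N8, which bears a formal positive charge; O4 on N8 bears the negative one. In `O=C1C=CC(=O)[CH:6]=[C:9]1Cl` the ring carbon C9 holds a chlorine, its neighbour C6 a hydrogen, and each of the two sits next to a carbonyl group. The product `C=C[C:7]1=[N:8][O:4][C@H:6]2C(=O)C=CC(=O)[C@@:9]12Cl` demands that C7-C9 forms and O4-C6 forms, and the reacting atoms make a ring of five at the transition state.

How high is the saddle point? That question has no answer until one knows what is being counted. In what follows, energies are given in electronic energy at ωB97M-V/def2-TZVP//B3LYP-D3(BJ)/def2-SVP in the gas phase, unless something else is named, and a barrier is counted from the separated molecules. On these terms the step has an 11.7 kcal/mol barrier in electronic energy above the separated molecules at ωB97M-V/def2-TZVP//B3LYP-D3(BJ)/def2-SVP in the gas phase.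

What does the vibrational ground state add? As computed, going from electronic energy to electronic energy with zero-point energy at B3LYP-D3(BJ)/def2-SVP in the gas phase moves the barrier, counted from the separated molecules, by 0.7 kcal/mol, which counts as about the same. The enthalpy of activation is the difference in heat content, thermal energy included, between the saddle point and the starting molecules. For it, going from electronic energy to enthalpy at B3LYP-D3(BJ)/def2-SVP in the gas phase moves the barrier, counted from the separated molecules, by 0.2 kcal/mol, which counts as about the same. And the free energy? Here going from electronic energy to free energy (harmonic, 1 atm) at B3LYP-D3(BJ)/def2-SVP in the gas phase raises the barrier, counted from the separated molecules, by 13.7 kcal/mol, and the step then shows a 25.4 kcal/mol barrier in free energy (harmonic, 1 atm) above the separated molecules at ωB97M-V/def2-TZVP//B3LYP-D3(BJ)/def2-SVP in the gas phase. Does the handling of the low modes matter? With them treated differently one obtains a 26.0 kcal/mol barrier in free energy (low modes after Grimme, 1 atm) above the separated molecules at ωB97M-V/def2-TZVP//B3LYP-D3(BJ)/def2-SVP in the gas phase. Which standard state is meant? The other choice yields a 23.5 kcal/mol barrier in free energy (harmonic, 1 M) above the separated molecules at ωB97M-V/def2-TZVP//B3LYP-D3(BJ)/def2-SVP in the gas phase.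

What happens when the method changes and the geometry stays? The calculation finds that keeping the structures of the saddle point and of the minima on both sides as B3LYP-D3(BJ)/def2-SVP gave them, the barrier in electronic energy above the separated molecules in the gas phase is 7.1 kcal/mol at B3LYP-D3(BJ)/def2-SVP, 15.7 kcal/mol at M06-2X/def2-TZVP, 12.8 kcal/mol at ωB97X-D/6-311+G(d,p), 15.6 kcal/mol at ωB97X-D/def2-TZVP and 11.7 kcal/mol at ωB97M-V/def2-TZVP. Taken singly, set against B3LYP-D3(BJ)/def2-SVP, M06-2X/def2-TZVP//B3LYP-D3(BJ)/def2-SVP raises the barrier, counted from the separated molecules, by 8.7 kcal/mol, both in electronic energy in the gas phase. Likewise, set against B3LYP-D3(BJ)/def2-SVP, ωB97X-D/def2-TZVP//B3LYP-D3(BJ)/def2-SVP raises the barrier, counted from the separated molecules, by 8.6 kcal/mol, both in electronic energy in the gas phase. With the remaining basis, set against B3LYP-D3(BJ)/def2-SVP, ωB97X-D/6-311+G(d,p)//B3LYP-D3(BJ)/def2-SVP raises the barrier, counted from the separated molecules, by 5.8 kcal/mol, both in electronic energy in the gas phase.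

Last, what does a surrounding medium do? For one model, going from the gas phase to the SMD (solvation model based on density) continuum model of acetonitrile at B3LYP-D3(BJ)/def2-SVP, in electronic energy, raises the barrier, counted from the separated molecules, by 2.4 kcal/mol. For the other solvent, going from the gas phase to the SMD (solvation model based on density) continuum model of toluene at B3LYP-D3(BJ)/def2-SVP, in electronic energy, raises the barrier, counted from the separated molecules, by 2.4 kcal/mol.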